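The forecaster had before it the open chain `C/[CH:3]=[C:6](N)/[C:8](N)=[CH:4]/N`, the ring compound `C[CH:3]1[CH:4](N)[C:8](N)=[C:6]1N`, the list of bonds that change, and the method to be used. It had no energy, no distance and no bond order from the calculation.

The drawn structures say this much. Four carbon atoms, C3, C6, C8 and C4, make up the chain of the diene. C3 carries a methyl group, and C6, C8 and C4 each carry an amino group. In the product the C4-C3 bond forms, so a ring of four carbon atoms closes. C6-C3 drops to a single bond, C8-C4 drops to a single bond, and C8-C6 rises to a double bond.

The forecaster reasoned that closing a diene to a four-membered ring should be costly in itself. It argued that two pi bonds would be given up for one pi bond and one sigma bond, and that the two ends would have to approach while the chain twists. It thought that the amino groups on C6 and C8 would stabilize the open form, so that the closure should cost still more. The forecaster held that the amino group on C4 would ease the twisting of that end, and that the barrier should therefore stay somewhat under that of the bare diene. The forecaster expected the ring compound to lie above the open chain in energy, and it inferred that the transition state should stand on the product side. For the new bond the forecaster expected a distance already closer to that of the product than to that of the reactant.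

Now the geometry of the saddle point. The reacting atoms form a ring of four atoms there, and the calculation gives C4-C3 measuring 2.13 Å at the transition state. For reference, the finished ring has C4-C3 measuring 1.57 Å at the product end of the path. The saddle point carries a single imaginary frequency of 330i cm-1, and the path has a single stage.

How far has the bonding changed at that point? A word on terms: by bond order is meant the Wiberg bond order in the IAO basis, by charge the IAO charge, at B3LYP-D3(BJ)/def2-SVP. The calculation gives a C4-C3 bond order of 0.53 at the transition state, and C4-C3 has covered 53% of the way to its product bond order. Along the former diene it gives a C8-C4 bond order of 1.18, a C8-C6 bond order of 1.48 and a C6-C3 bond order of 1.22. The charges on the two ends can be read at both places. At the start the calculation finds -0.02 e on C4 at the reactant end of the path and -0.24 e on C3. At the saddle point it finds -0.01 e on C4 at the transition state and -0.20 e on C3.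

The question of height comes next, and it needs a convention: unless something else is named, an energy here is an electronic energy at ωB97M-V/def2-TZVP on geometries from B3LYP-D3(BJ)/def2-SVP in the gas phase, and a barrier is counted from the minimum at the reactant end of the path. According to the calculation, the same saddle point gives a barrier in electronic energy above the minimum at the reactant end of the path in the gas phase of 32.2 kcal/mol at B3LYP-D3(BJ)/def2-SVP, 34.2 kcal/mol at M06-2X/def2-TZVP and 33.0 kcal/mol at ωB97M-V/def2-TZVP. For the step as a whole the calculation gives a reaction energy of 7.5 kcal/mol in electronic energy between the minima at the two ends of the path at ωB97M-V/def2-TZVP//B3LYP-D3(BJ)/def2-SVP in the gas phase.

The guesses can now be taken in turn. On the distance between the two ends, the blind forecast of 2.15 Å for C4-C3 at the transition state came out 0.02 Å too long, which counts as a hit. On the place of the saddle point along the path, the blind forecast that the transition state would be late does not hold: the transition state is central. On the height, the blind forecast of 38.0 kcal/mol for the barrier in electronic energy above the minimum at the reactant end of the path at ωB97M-V/def2-TZVP//B3LYP-D3(BJ)/def2-SVP in the gas phase came out 5.0 kcal/mol too high.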